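Note to self on this pair. Both reactions use the same aldehyde, `CC(=O)OCC=O`, and both join it to a diene at the same atoms. The hydrogen case as drawn: `[CH2:3]=[CH:5][CH:9]=[CH2:8].CC(=O)OC[CH:1]=[O:7]>>CC(=O)OC[C@@H:1]1[CH2:3][CH:5]=[CH:9][CH2:8][O:7]1`. In both, C3-C1 forms and C8-O7 forms, and the carbonyl carbon and oxygen end up in a six-membered ring with the four diene carbons. C1-O7 drops to a single bond, C3-C5 and C9-C8 drop to single bonds, and C5-C9 rises to a double bond. The acetoxymethyl group stays on C1 throughout.

Now the one change. One of the two hydrogens on C3 is swapped for a nitro group, which gives the diene `O=[N+]([O-])/[CH:3]=[CH:5]/[CH:9]=[CH2:8]`. That puts the group directly on a reacting atom, the carbon that gains a bond to C1.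

Open questions for these notes. What does a nitro group on that carbon do to the barrier? How far has C3-C1, the bond at the substituted carbon, come at the transition state? What about C8-O7 at the other end of the diene? How evenly do the two new bonds change, and where does the step end?

Energies next, and the convention for them: the level is ωB97M-V/def2-TZVP//B3LYP-D3(BJ)/def2-SVP in the gas phase, the energies are given in electronic energy and a barrier is counted from the separated molecules, unless something else is named. The barrier is the obvious place to begin, and in the calculation going from the hydrogen member to the nitro member lowers the barrier in electronic energy above the separated molecules at ωB97M-V/def2-TZVP//B3LYP-D3(BJ)/def2-SVP in the gas phase by 2.9 kcal/mol, from 23.5 kcal/mol to 20.6 kcal/mol.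

On to the two transition states, bond by bond. For everything below, the bond orders are of Wiberg's kind, in the IAO basis, at B3LYP-D3(BJ)/def2-SVP. The nitro group stands on C3. The bond to ask about to begin with is C3-C1. Here the calculation finds that the two members are about the same in the mean share of their change in bond order that the two forming bonds have made and the share of its change in bond order that C3-C1 has made, all at the transition state.

Then C8-O7, at the unsubstituted methylene end of the diene. The share of its change in bond order that C8-O7 has made at the transition state of the nitro member, 43%, is larger than that at the transition state of the hydrogen member, 35%. Inside one member the two new bonds can be set side by side as well: at the transition state of the nitro member, C8-O7 and C3-C1 are about equally far along.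

How evenly do the two bonds change across the pair? The synchronicity at the transition state of the nitro member, 0.99, is larger than that at the transition state of the hydrogen member, 0.85. And where on the path does the saddle point sit? The transition state is central in both members.

Then the other end of the step, the ring products: the reaction energy in electronic energy between the separate, relaxed molecules of the two sides at ωB97M-V/def2-TZVP//B3LYP-D3(BJ)/def2-SVP in the gas phase for the nitro member, -26.5 kcal/mol, is higher than that for the hydrogen member, -27.8 kcal/mol.

The calculation also carries a second pair of barriers, worth keeping beside the pair above: the barrier in electronic energy above the separated molecules at B3LYP-D3(BJ)/def2-SVP in the gas phase for the hydrogen member, 17.4 kcal/mol, is higher than that for the nitro member, 13.5 kcal/mol.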